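Which bonds change in the rearrangement `C/[C:3](=[N:6]\c1ccc(C#N)cc1)[O:7][c:5]1ccccc1>>C[C:3]([N:6](c1ccc(C#N)cc1)[c:5]1ccccc1)=[O:7]`, and how high is its barrier?

C5-N6 has to form and C5-O7 has to break. In the same step, O7-C3 rises to a double bond and C3-N6 drops to a single bond. That makes one bond formed, one bond broken and two bonds that change their order, all of them among the four atoms C3, C5, N6 and O7.

Now the reactant as drawn. C3 carries a methyl group, is double-bonded to N6 and single-bonded to O7. O7 is bonded on its other side to C5, a carbon of an unsubstituted phenyl ring, so the reactant is an imidate. N6 carries a second benzene ring, and this ring has a cyano group para to N6.

The product as drawn is a tertiary amide. N6 is now bonded to three carbons: C3, C5 and a carbon of the cyano-bearing ring. O7 is bonded to C3 alone and has become the oxygen of a carbonyl group, and C3 with its methyl group forms an acetyl group on N6.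

O7 and N6 are both bonded to C3 in the reactant and in the product, so the phenyl group travels between two neighbours of the same carbon. Reactant and product are isomers, and both structures as drawn are uncharged. The phenyl ring arrives whole, attached through the same carbon, C5, that held it to O7. What remains is the height of the barrier for this transfer.

Energies are electronic, at B3LYP-D3(BJ)/def2-SVP; the barrier is counted from the minimum at the reactant end of the path; each number in a solvent rests on single points at the gas-phase geometries and is set against the gas phase; 0.5 kcal/mol or less counts as about the same. In the calculation, the transfer of C5 from O7 to N6 has a barrier of 42.8 kcal/mol in the gas phase. Acetonitrile lowers the barrier by 1.0 kcal/mol in the conductor-like model and lowers it by 1.5 kcal/mol in SMD. The cyano group stands on its ring in the reactant and in the product alike. Toluene lowers the barrier by 0.5 kcal/mol in the conductor-like model and lowers it by 1.0 kcal/mol in SMD: the first counts as about the same as in the gas phase. In the conductor-like model the barrier comes out about the same in acetonitrile and in toluene: 0.5 kcal/mol apart. Charges are IAO charges. The labelled atoms are C3, the carbon bearing the methyl group, C5, the phenyl carbon, N6, the nitrogen on the cyano-bearing ring, and O7, the oxygen; at them C5-N6 forms, C5-O7 breaks, O7-C3 rises to a double bond and C3-N6 drops to a single bond. The labelled atoms bear about as much charge, whatever its sign, at the transition state as at the reactant end of the path. Of every 100 steps computed alike whose labelled atoms bear about as much charge, signs aside, at the transition state, acetonitrile in the conductor-like model lowers the barrier in 55, leaves it about the same in 33 and raises it in 12: this step is one of the 55 with the lower barrier; in SMD acetonitrile lowers this step's barrier.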